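Barrier notes for one step, written so that later I remember which number is which. Drawn: `[n:2]1[n:3]n(c(=O)c2ccccc21)OCCCN1CCN(CC1)c1cccc2ccccc21.[CH3:1][Br:4]>>c1cccc2c(cccc21)N1CCN(CC1)CCCOn1c(c2c(cccc2)[n+:2]([CH3:1])[n:3]1)=O.[Br-:4]`. The substrate has a six-membered ring fused to a benzene ring, and that ring holds three nitrogens in a row and a carbonyl carbon. Of those nitrogens, N2 is bonded to N3 and to a carbon of the benzene ring. On its other side, N3 is bonded to the nitrogen that carries the oxygen of the side chain. That chain has three carbons and runs on to a piperazine, whose other nitrogen bears a naphthyl group. C1 carries three hydrogens and Br4. N2-C1 forms and C1-Br4 breaks; in the product N2 bears the methyl group and a formal positive charge, and Br4 is bromide.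

In kind, the step is an SN2 attack on an alkyl halide by the ring nitrogen of a pyridine-type heteroarene.

Open questions: how large is the barrier, how does the number move with the kind of energy, and how does it move with the place where the count begins?

The convention for these notes: gas-phase electronic energy is meant, counted from the isolated molecules, if nothing else is said. Both energies and geometries were computed with the neural network potential OrbMol v2.

The saddle point of this step stands at a 28.9 kcal/mol barrier in electronic energy above the separated molecules. The path started from one starting conformer.

Now the kind of energy. The treatment of low modes after Grimme gives each vibration an entropy between that of a harmonic oscillator and that of a free rotor, the softer the vibration the closer to the rotor, while zero-point energy and enthalpy stay harmonic. The same saddle point then stands at a 42.7 kcal/mol barrier in free energy (low modes after Grimme, at 298 K and 1 atm) above the isolated molecules. Free energy instead of electronic energy raises the barrier counted from the isolated molecules by 13.8 kcal/mol.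

And where does the count begin? Two molecules come in here, so it can begin with the molecules apart or with the pair that they form. For the pair, this step shows a 37.9 kcal/mol barrier in electronic energy above the complex of the two partners. The electronic barrier is 9.0 kcal/mol higher from the complex of both partners than from the separate molecules. The matching free-energy number is a 38.8 kcal/mol barrier in free energy above the partners' complex. The potential approximates ωB97M-V/def2-TZVPD.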